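Note to self: read the drawing before any numbers. The reaction for the first member is `CC(=O)O/[CH:7]=[CH:3]\[CH:4]=[CH2:5].FC(F)[CH:1]=[O:8]>>CC(=O)O[C@@H:7]1[CH:3]=[CH:4][CH2:5][O:8][C@H:1]1C(F)F`. The diene `[CH2:5]=[CH:4]/[CH:3]=[CH:7]\OC(C)=O` has an acetoxy group on C7, and its other end, C5, is a methylene. The aldehyde carbon C1 is double-bonded to O8. Two bonds form, C7-C1 and C5-O8, and the product has a six-membered ring holding O8. In the drawn product, C3-C4 rises to a double bond, while C7-C3, C4-C5 and C1-O8 drop to a single bond.

Now the one change. The difluoromethyl member uses the aldehyde `[O:8]=[CH:1]C(F)F`, and the oxazol-2-yl member uses `[O:8]=[CH:1]c1ncco1`. The first puts a carbon with two fluorines on C1. The second puts a ring on C1, attached through the carbon that lies between the ring's nitrogen and oxygen. The varied group therefore stands directly on an atom that receives a new bond, and O8 is one bond away from that atom. The diene is untouched, and nothing else differs between the two.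

Open questions: what happens to the barrier? How long is each new bond at the transition state? Where does the charge on O8 go? How does each reaction end?

Energies first. Here the level is ωB97M-V/def2-TZVP//B3LYP-D3(BJ)/def2-SVP in the gas phase, energies are told in electronic energy and a barrier is measured from the separated molecules, save where something else is named. Going from the difluoromethyl member to the oxazol-2-yl member raises the barrier in electronic energy above the separated molecules at ωB97M-V/def2-TZVP//B3LYP-D3(BJ)/def2-SVP in the gas phase by 2.9 kcal/mol, from 23.5 kcal/mol to 26.4 kcal/mol.

On to the saddle points. The charges are IAO charges and the bond orders are of Wiberg's kind, in the IAO basis, at B3LYP-D3(BJ)/def2-SVP. In both members the reacting atoms form a ring of six atoms, and both transition states are endo. The transition state is central in both members.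

Start at the carbon carrying the varied group. How long is the new bond there? C7-C1 at the transition state of the difluoromethyl member, 2.01 Å, is shorter than that bond at the transition state of the oxazol-2-yl member, 2.09 Å.

Then the new bond at the other end of the aldehyde. C5-O8 at the transition state of the oxazol-2-yl member, 1.92 Å, is shorter than that bond at the transition state of the difluoromethyl member, 2.07 Å.

O8 is the reacting atom next to C1, and its charge comes next. The charge on O8 at the transition state of the difluoromethyl member, -0.44 e, is more negative than that at the transition state of the oxazol-2-yl member, -0.41 e. And the three reacting carbons? The two members are about the same in the charge on C7, the charge on C5 and the charge on C1, all at the transition state.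

Where does each member end up once the ring has closed? The reaction energy in electronic energy between the separate, relaxed molecules of the two sides at ωB97M-V/def2-TZVP//B3LYP-D3(BJ)/def2-SVP in the gas phase for the oxazol-2-yl member, -27.8 kcal/mol, is higher than that for the difluoromethyl member, -31.9 kcal/mol.

A second pair of barriers goes in these notes beside the first: the barrier in electronic energy above the separated molecules at B3LYP-D3(BJ)/def2-SVP in the gas phase for the difluoromethyl member, 17.1 kcal/mol, is lower than that for the oxazol-2-yl member, 21.4 kcal/mol.

Back to the new bond at O8. Does the C5-O8 distance at the transition state go along with the barrier?

In this pair the lower barrier in electronic energy above the separated molecules at ωB97M-V/def2-TZVP//B3LYP-D3(BJ)/def2-SVP in the gas phase goes with the longer C5-O8 distance at the transition state.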